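`C[Si](C)(C)C[C:5]#[N+:10][N-:6]/[CH:2]=[C:1](/C)[CH3:7]`

The bond H7-C5 has to be made and the bond H7-C7 has to be broken in the reaction `C[Si](C)(C)C[C:5]#[N+:10][N-:6]/[CH:2]=[C:1](/C)[CH3:7]>>C[Si](C)(C)C/[CH:5]=[N:10]/[N:6]=[CH:2]\[C:1](C)=[CH2:7]`. As drawn, from left to right, this step is a [1,6] shift of hydrogen from a methyl group, cis to the dipole on the far carbon of the vinyl group, to the nitrile carbon of an N-vinyl nitrile imine, giving an azine. This shift is one of two rival steps of this nitrile imine, and this record does not show it to beat the other, ring closure to a 4H-pyrazole.

In the reactant, C7 is the methyl carbon that carries H7, and it stands on C1. C1 also bears a second methyl group and is doubly bonded to C2. C2 carries one hydrogen and is singly bonded to N6. N6 bears the negative formal charge and is bonded to N10, which bears the positive formal charge. N10 is triply bonded to C5, and C5 carries a methylene group that bears the trimethylsilyl group. The chain from the carbon that gives up H7 to the carbon that receives it therefore holds six heavy atoms: C7, C1, C2, N6, N10 and C5.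

The drawn product carries no formal charges. C7-C1 rises to a double bond, which makes C7 a methylene end. C1-C2 drops to a single bond, and C2-N6 rises to a double bond. N10-C5 is drawn triple in the reactant and double in the product. C5 now holds the former H7 beside its methylene group, and the trimethylsilyl group is drawn alike on both sides.

For the path itself, unless something else is named, barriers are counted from the minimum at the reactant end of the path and given in electronic energy, in the gas phase, at B3LYP-D3(BJ)/def2-SVP. For the bonds, the bond orders are of Wiberg's kind, in the IAO basis. The atoms to look at are H7, C5 and C7. 7% into the stretch of the path in which the bonds change, the electronic energy at B3LYP-D3(BJ)/def2-SVP in the gas phase stands at 9.5 kcal/mol above the minimum at the reactant end of the path; H7-C5 is 1.96 Å long (bond order 0.06), H7-C7 is 1.11 Å long (0.89).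

Where does the transition state lie? The transition state lies at 51% of the stretch of the path in which the bonds change.

How high is the barrier for H7 to pass from C7 to C5? The calculation gives a barrier of 20.8 kcal/mol in electronic energy above the minimum at the reactant end of the path at B3LYP-D3(BJ)/def2-SVP in the gas phase. Beside it stands a barrier of 22.7 kcal/mol in electronic energy above the minimum at the reactant end of the path at ωB97M-V/def2-TZVP//B3LYP-D3(BJ)/def2-SVP in the gas phase.

How far have H7-C5 and H7-C7 changed at the transition state? At the transition state the two forming and breaking bonds stand, on average, at 48% of their change in bond order; under 40% counts as early and over 60% as late, so it is central; the per cent of the stretch measures something else, the place on the way. The path runs in one stage.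

The bonds to read again are H7-C5 and H7-C7. 93% into the stretch of the path in which the bonds change, the electronic energy at B3LYP-D3(BJ)/def2-SVP in the gas phase stands at 6.7 kcal/mol above the minimum at the reactant end of the path; H7-C5 is 1.10 Å long (bond order 0.86), H7-C7 is 1.98 Å long (0.05).

From the point at 93% of that stretch the energy has 26.2 kcal/mol yet to fall to the minimum at the product end of the path. The calculation finds a reaction energy that comes to -19.5 kcal/mol in electronic energy between the minima at the two ends of the path at B3LYP-D3(BJ)/def2-SVP in the gas phase.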